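Three bonds have to be made or broken in this step, and you can read them straight off the drawing: `FC(F)(F)c1cc[c:9]([S@+:3]([CH2-:5])[CH2:8][CH3:6])cc1>>FC(F)(F)c1cc[c:9]([S:3][CH3:5])cc1.[CH2:8]=[CH2:6]`. H6-C5 forms, H6-C6 breaks and C8-S3 breaks.

Where are these atoms to begin with? S3 carries the formal positive charge and is bonded to three carbons: C5, which carries the formal negative charge, C8 of the ethyl group, and C9 of the ring with the trifluoromethyl group. H6 sits on C6, the outer carbon of the ethyl group. C6-C8 rises to a double bond, and those two carbons leave as the alkene, while C5 stays on S3 and takes up H6 to become a methyl group. As drawn, from left to right, this step is an alpha',beta elimination of a free sulfonium ylide over five centres, the ylide carbon taking the beta hydrogen, giving an alkene and a sulfide.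

The saddle point and the minima on both sides were optimised at B3LYP-D3(BJ)/def2-SVP, and every other level you meet today is a single point on those geometries. So you have three questions. How high is the barrier? How far does that number differ from level to level? And how far apart do the two sides of the reaction lie? Here the level is B3LYP-D3(BJ)/def2-SVP in the gas phase, energies are told in electronic energy and a barrier is measured from the reactant at its lowest located minimum, save where something else is named.

Let us take the shifts before the barriers. Begin with the level that differs from the geometry's own in its basis set alone: set against B3LYP-D3(BJ)/def2-SVP, B3LYP-D3(BJ)/def2-TZVP//B3LYP-D3(BJ)/def2-SVP raises the barrier, counted from the reactant at its lowest located minimum, by 3.6 kcal/mol; both barriers are in electronic energy in the gas phase. Now a different functional enters, with three basis sets in turn. With the one that opens the series, set against B3LYP-D3(BJ)/def2-SVP, M06-2X/6-31G(d)//B3LYP-D3(BJ)/def2-SVP raises the barrier, counted from the reactant at its lowest located minimum, by 4.5 kcal/mol; both barriers are in electronic energy in the gas phase. Take the next basis set, and set against B3LYP-D3(BJ)/def2-SVP, M06-2X/6-311+G(d,p)//B3LYP-D3(BJ)/def2-SVP raises the barrier, counted from the reactant at its lowest located minimum, by 5.0 kcal/mol; both barriers are in electronic energy in the gas phase. With the third, set against B3LYP-D3(BJ)/def2-SVP, M06-2X/def2-TZVP//B3LYP-D3(BJ)/def2-SVP raises the barrier, counted from the reactant at its lowest located minimum, by 7.6 kcal/mol; both barriers are in electronic energy in the gas phase. One more functional closes the series: set against B3LYP-D3(BJ)/def2-SVP, ωB97X-D/def2-TZVP//B3LYP-D3(BJ)/def2-SVP raises the barrier, counted from the reactant at its lowest located minimum, by 8.2 kcal/mol; both barriers are in electronic energy in the gas phase.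

So what are the barriers themselves? You start from the geometry's home, where the step has a barrier of 12.1 kcal/mol at B3LYP-D3(BJ)/def2-SVP in the gas phase, in electronic energy, above the reactant at its lowest located minimum. The next entry is a barrier of 15.7 kcal/mol at B3LYP-D3(BJ)/def2-TZVP//B3LYP-D3(BJ)/def2-SVP in the gas phase, in electronic energy, above the reactant at its lowest located minimum. The second functional opens with a barrier of 16.6 kcal/mol at M06-2X/6-31G(d)//B3LYP-D3(BJ)/def2-SVP in the gas phase, in electronic energy, above the reactant at its lowest located minimum. Its next basis set brings a barrier of 17.1 kcal/mol at M06-2X/6-311+G(d,p)//B3LYP-D3(BJ)/def2-SVP in the gas phase, in electronic energy, above the reactant at its lowest located minimum. Its third brings a barrier of 19.7 kcal/mol at M06-2X/def2-TZVP//B3LYP-D3(BJ)/def2-SVP in the gas phase, in electronic energy, above the reactant at its lowest located minimum. The series closes with a barrier of 20.3 kcal/mol at ωB97X-D/def2-TZVP//B3LYP-D3(BJ)/def2-SVP in the gas phase, in electronic energy, above the reactant at its lowest located minimum.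

Now the two ends of the reaction, in the same order. The opening entry is a -30.5 kcal/mol reaction energy at B3LYP-D3(BJ)/def2-SVP in the gas phase, in electronic energy, between the separate, relaxed molecules of the two sides. Beside it you put a -28.0 kcal/mol reaction energy at B3LYP-D3(BJ)/def2-TZVP//B3LYP-D3(BJ)/def2-SVP in the gas phase, in electronic energy, between the separate, relaxed molecules of the two sides. The second functional opens with a -31.9 kcal/mol reaction energy at M06-2X/6-31G(d)//B3LYP-D3(BJ)/def2-SVP in the gas phase, in electronic energy, between the separate, relaxed molecules of the two sides. Then comes a -31.8 kcal/mol reaction energy at M06-2X/6-311+G(d,p)//B3LYP-D3(BJ)/def2-SVP in the gas phase, in electronic energy, between the separate, relaxed molecules of the two sides. Its third basis set brings a -28.2 kcal/mol reaction energy at M06-2X/def2-TZVP//B3LYP-D3(BJ)/def2-SVP in the gas phase, in electronic energy, between the separate, relaxed molecules of the two sides. You finish with a -27.0 kcal/mol reaction energy at ωB97X-D/def2-TZVP//B3LYP-D3(BJ)/def2-SVP in the gas phase, in electronic energy, between the separate, relaxed molecules of the two sides.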